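The bonds that form and break define this step, drawn here: `[Rh+2:3]<-1<-2<-3<-4(<-[n:7]5c(c6ccccc6nc5-c5ccc6c(cccc6)[cH:5]5)[OH:4])([O:2]C(=[O:1])C(C)(C)C)<-[cH]5[cH]1[cH-]2[cH]4[cH]53>>[Rh+2:3]<-1<-2<-3<-4<-5([c:5]6c7c(ccc6-c6nc8ccccc8c([OH:4])[n:7]56)cccc7)(<-[O:2]=C([OH:1])C(C)(C)C)<-[cH]5[cH]4[cH]3[cH]2[cH-]51` In the drawing Rh3-C5 and H5-O1 form while C5-H5 breaks. The step is a carbon-hydrogen cleavage at rhodium in which a bound carboxylate takes the hydrogen. In the starting complex Rh3 holds cyclopentadienyl and pivalate. The metal also holds N7, a nitrogen of a quinazoline ring. That ring carries a hydroxy group, the oxygen bearing H4, on the carbon to one side of N7 and a naphthyl group on the carbon to the other side. C5 is the naphthalene carbon that lies between the point of attachment and the ring fusion, and O1 is the second oxygen of the pivalate. Both geometries and energies stem from a neural network potential named OrbMol v2. At the start C5 touches Rh3, a contact that is not drawn. The whole carries one positive charge in all, with no counterion. The start is the form with one arm of the carboxylate free, and the cost of reaching it from the chelate is not counted.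

The forecaster saw the structures, the kind of step and a remark on the starting form, and no number. It reasoned that, with O1 free beside H5 and C5 already touching Rh3, much of the cost of bringing the arene to the metal had been paid, leaving mainly the distortion of C5-H5 and the turning of the pivalate. It judged the electron-rich pivalate a good internal base and the cationic metal electrophilic, with the bare ring donating less than a permethylated one, and all of this favoured a concerted transfer. Against this it set the crowded naphthalene position beside the peri hydrogen, the biaryl that had to flatten to close the metallacycle, the hydroxy group crowding N7, and a hydrogen bond from H4 to the carboxylate that would weaken as that group turned. The balance, it concluded, was a moderate barrier. For the end it weighed the strong new metal-carbon bond against the lost carbon-hydrogen bond, counted the neutral acid held through O2 as a weaker ligand than the anionic carboxylate, and, with no fragment leaving, called the change mildly downhill. It pictured a fairly central saddle, with the hydrogen shared between C5 and O1, the metal-carbon bond nearly formed and C5-H5 well stretched.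

OrbMol v2 aims to copy ωB97M-V/def2-TZVPD; a small network trained at that level on similar steps corrected its electronic energies. The electronic energies include no zero-point energy, and a hydrogen moves in this step. The scale is gas-phase electronic energy, from the starting form. The step passes over a barrier of 9.4 kcal/mol. The barrier belongs to one initial conformer. The guess of 14.0 kcal/mol for the barrier ended up 4.6 kcal/mol too high. The end lies 6.5 kcal/mol below the start. The guess of -3.0 kcal/mol for the end minus the start was 3.5 kcal/mol too high. The profile also holds 15.9 kcal/mol for the reverse step.

The geometry along the path runs as follows. Rh3-C5 passes from 2.45 Å through 2.17 Å at the top to 2.04 Å. For Rh3-C5 in the transition state the guess was 2.24 Å, 0.07 Å too long. C5-H5 is 1.09 Å at the outset and 1.32 Å at the top. The forecast of 1.35 Å for C5-H5 at the saddle turned out 0.03 Å too long. At the top H5-O1 is 1.33 Å, at the finish 0.98 Å. The angle C5-H5-O1 is 170° at the top. The contact H4···O2 passes from 1.7 Å through 1.9 Å at the top to 2.6 Å. The remaining atoms at the metal complete the picture. Rh3-O2 goes from 2.05 Å at the outset to 2.08 Å at the top and to 2.13 Å at the finish. Rh3-N7 moves from 2.09 Å at the outset to 2.08 Å at the top and to 2.07 Å at the finish. The angle N7-Rh3-C5 is 77° at the top and 79° at the finish. The other steps of the cycle were not computed.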